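How does the four-membered ring in `CO[C@H:2]1[C:4](=O)[CH:9]=[C:3]1[Si](C)(C)C>>CO/[CH:2]=[C:3](/[Si](C)(C)C)[CH:9]=[C:4]=O` come open, and how high is the barrier for that step?

Take the bonds in turn. C4-C2 breaks, and no bond forms anywhere in this step, so the ring becomes an open chain. C3-C2 rises to a double bond. C4-C9 rises to a double bond as well. C9-C3 drops to a single bond. No atom leaves and none arrives, so the reactant and the product are isomers, and the whole event is a reshuffling of bonds among the same atoms.

Now see what stands on those atoms in the reactant, `CO[C@H:2]1[C:4](=O)[CH:9]=[C:3]1[Si](C)(C)C`. The ring is made of C2, C4, C9 and C3. C2 carries the methoxy group and a hydrogen, and it is the stereocentre of the molecule. C4 is the ketone carbon. C9 carries a hydrogen and is joined to C3 by the double bond of the ring. C3 carries the trimethylsilyl group. The bond that breaks, C4-C2, therefore links the ketone carbon to the carbon with the methoxy group.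

Then walk along the chain in the product, `CO/[CH:2]=[C:3](\[CH:9]=[C:4]=O)[Si](C)(C)C`. The methoxy group is still on C2, the trimethylsilyl group is still on C3, and the oxygen is still on C4. C4 now has two double bonds, one to its oxygen and one to C9, so this end of the chain is a ketene. C2 has become a doubly bonded carbon, so the stereocentre is gone. As drawn, the methoxy group and the trimethylsilyl group lie on opposite sides of the C3-C2 double bond.

That is the step; now its height.

Each number in a solvent rests on single points at the gas-phase geometries, in electronic energy at B3LYP-D3(BJ)/def2-SVP, and is set against the gas phase; the barrier is counted from the minimum at the reactant end of the path; up to 0.5 kcal/mol counts as about the same. For this ring opening the calculation finds a barrier of 34.2 kcal/mol in the gas phase. Acetonitrile raises the barrier by 1.7 kcal/mol in the conductor-like model and raises it by 2.0 kcal/mol in SMD. Toluene raises the barrier by 0.9 kcal/mol in the conductor-like model and raises it by 1.3 kcal/mol in SMD. Acetonitrile leaves the barrier 0.8 kcal/mol above where toluene leaves it, both in the conductor-like model. Charges are IAO charges. The labelled atoms are the ring carbons C2, C3, C4 and C9 of the reactant as drawn: at them C4-C2 breaks, C4-C9 rises to a double bond, C3-C2 rises to a double bond, and C9-C3 drops to a single bond. The labelled atoms bear about as much charge, whatever its sign, at the transition state as at the reactant end of the path. Of every 100 steps computed alike whose labelled atoms bear about as much charge, signs aside, at the transition state, acetonitrile in the conductor-like model lowers the barrier in 51, leaves it about the same in 33 and raises it in 16: this step is one of the 16 with the higher barrier; in SMD acetonitrile raises this step's barrier.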